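`C[CH:1](C)[N:6](O)[CH:3]=[O:8]`

The ring at the saddle point holds four atoms: C1, N6, C3 and O8. I write the step out in full: `C[CH:1](C)[N:6](O)[CH:3]=[O:8]>>C[CH:1](C)[O:8]/[CH:3]=[N:6]/O`.

I read the left side. C1 carries two methyl groups and is bonded to N6. N6 also carries a hydroxyl group and is bonded to C3. C3 has a double bond to O8. Now the right side. C1 is bonded to O8, and C3 has a double bond to N6, which still carries its hydroxyl group. So I can list the changes. C1-O8 forms. C1-N6 breaks. N6-C3 rises to a double bond. C3-O8 drops to a single bond. Those are the four bond changes.

The saddle point and the minima on both sides were optimised at B3LYP-D3(BJ)/def2-SVP, and every other level here is a single point on those geometries. How high is this saddle point above the reactant end? What does each other level do to that barrier? What reaction energy lies between the two minima?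

I fix the convention now. Unless something else is named, an energy here is an electronic energy at B3LYP-D3(BJ)/def2-SVP in the gas phase, and a barrier is counted from the minimum at the reactant end of the path.

I take the shifts one level at a time. Set against B3LYP-D3(BJ)/def2-SVP, M06-2X/def2-TZVP//B3LYP-D3(BJ)/def2-SVP raises the barrier, counted from the minimum at the reactant end of the path, by 5.8 kcal/mol, both in electronic energy in the gas phase. I note that and take the next level. Set against B3LYP-D3(BJ)/def2-SVP, ωB97M-V/def2-TZVP//B3LYP-D3(BJ)/def2-SVP raises the barrier, counted from the minimum at the reactant end of the path, by 2.6 kcal/mol, both in electronic energy in the gas phase.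

Now I write down the barriers themselves, in the same order, with the geometry's own level in front. With the saddle point and the minima on both sides kept as optimised at B3LYP-D3(BJ)/def2-SVP, the barrier in electronic energy above the minimum at the reactant end of the path in the gas phase comes to 64.0 kcal/mol at B3LYP-D3(BJ)/def2-SVP, 69.8 kcal/mol at M06-2X/def2-TZVP and 66.5 kcal/mol at ωB97M-V/def2-TZVP.

That leaves the two minima. I begin again with the geometry's own level, where the calculation gives an 11.2 kcal/mol reaction energy in electronic energy between the minima at the two ends of the path at B3LYP-D3(BJ)/def2-SVP in the gas phase. Next I write down an 8.4 kcal/mol reaction energy in electronic energy between the minima at the two ends of the path at M06-2X/def2-TZVP//B3LYP-D3(BJ)/def2-SVP in the gas phase. The third entry on my list is a 9.1 kcal/mol reaction energy in electronic energy between the minima at the two ends of the path at ωB97M-V/def2-TZVP//B3LYP-D3(BJ)/def2-SVP in the gas phase.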